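`[CH3:6][OH:4].N#Cc1cccc([C:3](C(F)(F)F)=[O:2])c1>>[CH2:6]=[O:4].N#Cc1cccc([C@@H:3](C(F)(F)F)[OH:2])c1`

`[CH3:6][OH:4].FC(F)(F)[C:3](c1ccccn1)=[O:2]>>[CH2:6]=[O:4].FC(F)(F)[C@H:3](c1ccccn1)[OH:2]`

The two reactions drawn here belong to one class: read from left to right, each is an uncatalysed transfer of two hydrogens from an alcohol to a carbonyl group.

One change separates the two drawings: the ring on the carbonyl carbon C3. In the 3-cyanophenyl member it is a benzene ring with a cyano group, and one ring carbon stands between the ring carbon bearing the cyano group and the ring carbon bonded to C3. In the 2-pyridyl member it is a pyridine ring, and the ring nitrogen stands directly next to the ring carbon bonded to C3. Either way, the changed ring is attached directly to C3, an atom that gains a bond. Everything else in the drawings is shared. The alcohol is methanol: C6 is its carbon, O4 its oxygen, H4 the hydrogen on O4, and H6 one of the three hydrogens on C6. The other molecule is a ketone: C3 is double-bonded to O2 and also carries a trifluoromethyl group and the ring. In both members, H6-C3 and H4-O2 form, while H6-C6 and O4-H4 break. C6-O4 rises to a double bond and C3-O2 drops to a single bond. Each member gives formaldehyde, made up of C6 and O4, and a secondary alcohol whose C3 carries the former H6, the hydroxyl oxygen O2 with the former H4 on it, the trifluoromethyl group and the ring.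

The two barriers have the same kind of zero: the separated molecules; the barriers are given at B3LYP-D3(BJ)/def2-SVP, in the gas phase, all of them; the geometries come from B3LYP-D3(BJ)/def2-SVP for both kinds of energy, the harmonic frequencies from the same level; a gap is called only where it is larger than 1.0 kcal/mol; for the free energies every molecule counts as an ideal gas at 1 atm and 298.15 K; at the saddle point the two molecules move as one: of two molecules' translation and rotation only one molecule's is left, and the free energy counts that loss where the electronic energy does not.

In electronic energy the calculation gives 20.5 kcal/mol for the 3-cyanophenyl member and 19.7 kcal/mol for the 2-pyridyl member; the gap, 0.8 kcal/mol, is too close to call.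

In free energy the barrier is 29.5 kcal/mol for the 3-cyanophenyl member and 28.4 kcal/mol for the 2-pyridyl member: the two lie 1.1 kcal/mol apart, and the 2-pyridyl member has the lower barrier.

Going from electronic energy to free energy, the barrier of the 3-cyanophenyl member moves by +9.0 kcal/mol, that of the 2-pyridyl member by +8.7 kcal/mol; the gap between the two, counted as the 2-pyridyl member's barrier less the 3-cyanophenyl member's, changes from -0.8 kcal/mol to -1.1 kcal/mol, by 0.3 kcal/mol.

Taking the counted pairs of the class together, 250 pairs of 226 reactions, barriers move by 9.8 kcal/mol in the median, gaps by 0.5 kcal/mol, each taken without its sign; in eight of ten pairs the gap moves by 0.9 kcal/mol at most; the order that is called in electronic energy, in 136 pairs, stands in free energy in 110, is turned round in none and is too close to call in 26; this pair is one of those counted.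

When a further pair of the class is taken up, carry the gap over from electronic energy to free energy unchanged and allow 0.9 kcal/mol, which covers eight cases of ten; the barriers themselves move at least twice as far: 9.8 kcal/mol in the median against 0.5 kcal/mol; the 0.9 kcal/mol comes from the spread of the gaps' moves and says nothing of the error of the harmonic treatment.

With 0.3 kcal/mol, the move of this pair's gap lies within the allowance of 0.9 kcal/mol; the order of the two is too close to call in electronic energy and called in free energy, with the 2-pyridyl member the lower.

How often such an estimate holds was counted on some computed cases of the class; for further cases it may hold less often.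

The electronic barriers are better taken from ωB97M-V/def2-TZVP, which on the same geometries gives 29.6 kcal/mol for the 3-cyanophenyl member and 28.5 kcal/mol for the 2-pyridyl member.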